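Take the drawing `[H]/N=[C:3](/C)[O:6][CH:1]1C[NH:2]1>>[H]/N=[C:3](/C)[NH:2]C[CH:1]=[O:6]` and read off the groups at the reacting atoms: C3 carries a methyl group and a doubly bonded nitrogen with its hydrogen, and C1 carries O6 and one hydrogen.

The bonds that change in this step: a carbon-nitrogen bond forms, a carbon-nitrogen bond breaks, a carbon-oxygen bond breaks and a carbon-oxygen single bond becomes a double bond; the members of its class, steps that start from one molecule, drawn from two public data sets and recomputed here, share this pattern. Of a structure only the changing bonds, and which of them have an atom in common, decide on membership; 10 non-hydrogen atoms is the largest member's size.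

What is the reactant, then? You have an imidate: O6 joins C3 to C1, and C1 is a carbon of an aziridine. That ring has three members, namely C1, a methylene carbon and N2, and N2 bears a hydrogen. Where do you find the reacting atoms? They are C1, N2, C3 and O6. In the reactant, three bonds link them in a chain running from C3 through O6 and C1 to N2, and the two ends of that chain, C3 and N2, are unbonded.

Which bonds must change? The new bond N2-C3 forms, C3-O6 breaks, N2-C1 breaks, and C1-O6 rises to a double bond. At the saddle point, the reacting atoms form a ring of four atoms.

And what do you get? The aziridine ring is gone, and the product is an open chain: an amidine at C3, which now bears N2 in place of O6, and an aldehyde at C1, which now bears O6 as its carbonyl oxygen.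

Barriers from the minimum at the reactant end of the path, in electronic energy, in the gas phase, on geometries optimised at B3LYP-D3(BJ)/def2-SVP. The barrier of this step: 44.8 kcal/mol at B3LYP/def2-SVP; 43.7 kcal/mol at B3LYP-D3(BJ)/def2-SVP; the move, -1.1 kcal/mol. In its class, 128 steps computed alike, the same change comes to -0.9 kcal/mol in the median and to between -2.0 kcal/mol and -0.4 kcal/mol in eight of ten: this step lies inside that span. A median move of -0.9 kcal/mol is less than the scatter around it: the allowance counts for more than the median; for a next step of this class computed alike, add the class's median to its barrier at B3LYP/def2-SVP and allow 1.1 kcal/mol either way for the barrier at B3LYP-D3(BJ)/def2-SVP: of the steps counted, eight of ten or more bear that out. Taken as it is, this step's barrier at B3LYP/def2-SVP misses the one at B3LYP-D3(BJ)/def2-SVP by 1.1 kcal/mol; the sum with the median, 43.9 kcal/mol, is 0.2 kcal/mol off, within the allowance. This step belongs to the 128 steps counted.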